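`[CH:2]#[N+:8][NH-:3].N#CC[C:1]1=[CH:5]CCCC1`

What does swapping the cyanomethyl group on C1 for a methoxycarbonyloxy group do to this cycloaddition?

Let us begin with the drawing: `[CH:2]#[N+:8][NH-:3].N#CC[C:1]1=[CH:5]CCCC1>>N#CC[C@@:1]12CCCC[C@@H:5]1[NH:3][N:8]=[CH:2]2`. The dipole `[CH:2]#[N+:8][NH-:3]` meets the ring double bond of `N#CC[C:1]1=[CH:5]CCCC1`. C2 of the dipole forms a new bond to C1, N3 forms a new bond to C5, C1-C5 drops to a single bond, and C2-N8 drops from a triple to a double bond. The group that varies sits on C1, an atom that gains a bond. In the cyanomethyl member, a methylene stands between C1 and the cyano group. C5, on the neighbouring ring position, carries one hydrogen. The other partner is `COC(=O)O[C:1]1=[CH:5]CCCC1`, where an oxygen of the methoxycarbonyloxy group is attached directly to C1. Nothing else differs.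

From these structures, the oxygen on C1 would be expected to push electron density onto C5. The forecaster reasoned that pairing C2 with C1 and N3 with C5 would be a mismatched orientation for that partner. The cyanomethyl group should polarize the double bond only weakly, and this orientation should then cost its member little. The forecaster expected the cyanomethyl member to have the lower barrier, and it also guessed a size for the gap.

What follows is electronic energy at ωB97M-V/def2-TZVP on geometries from B3LYP-D3(BJ)/def2-SVP in the gas phase, with each barrier counted from the separated molecules, wherever nothing else is named. The order of the two barriers: the blind forecast that the cyanomethyl member would have the lower barrier holds: the barrier in electronic energy above the separated molecules at ωB97M-V/def2-TZVP//B3LYP-D3(BJ)/def2-SVP in the gas phase for the methoxycarbonyloxy member, 11.2 kcal/mol, is higher than that for the cyanomethyl member, 9.9 kcal/mol. The blind forecast of 2.0 kcal/mol for the gap by which the cyanomethyl member would lie below the other, both barriers taken in electronic energy above the separated molecules at ωB97M-V/def2-TZVP//B3LYP-D3(BJ)/def2-SVP in the gas phase, came out 0.7 kcal/mol too large, which counts as a hit. Going from the cyanomethyl member to the methoxycarbonyloxy member, the barrier in electronic energy above the separated molecules at ωB97M-V/def2-TZVP//B3LYP-D3(BJ)/def2-SVP in the gas phase of the methoxycarbonyloxy member lies 1.3 kcal/mol above that of the cyanomethyl member.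

Now let us look at each transition state. The charges are IAO charges and the bond orders are of Wiberg's kind, in the IAO basis, at B3LYP-D3(BJ)/def2-SVP. Take the two new bonds, C2-C1 at the atom with the group and N3-C5 at its neighbour. At the transition state of the cyanomethyl member, C2-C1 and N3-C5 are about equally far along, and C2-C1 and N3-C5 are about equally far along at the transition state of the methoxycarbonyloxy member. The transition state is early in both members. The two members are about the same in the mean share of their change in bond order that the two forming bonds have made, the charge on C2, the charge on N3 and the synchronicity, all at the transition state.

The atom that carries the group deserves a closer look: the charge on C1 at the transition state of the cyanomethyl member, 0.00 e, is more negative than that at the transition state of the methoxycarbonyloxy member, 0.16 e. At the other end of the old double bond, the charge on C5 at the transition state of the methoxycarbonyloxy member, -0.17 e, is more negative than that at the transition state of the cyanomethyl member, -0.14 e.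

Where the step ends, the reaction energy in electronic energy between the separate, relaxed molecules of the two sides at ωB97M-V/def2-TZVP//B3LYP-D3(BJ)/def2-SVP in the gas phase for the cyanomethyl member, -67.4 kcal/mol, and that for the methoxycarbonyloxy member, -68.1 kcal/mol, are about the same.

Finally, the method behind the geometries: the barrier in electronic energy above the separated molecules at B3LYP-D3(BJ)/def2-SVP in the gas phase for the cyanomethyl member, 5.8 kcal/mol, and that for the methoxycarbonyloxy member, 6.7 kcal/mol, are about the same.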